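On seeing `C[C:3](C#N)([CH3:9])[CH2:1][OH:7]>>C[C:3](C#N)=[CH2:9].[O:7]=[CH2:1].[H][H]`, the forecaster thought of one cyclic fragmentation. The drawing gives the starting point: C3 carries a plain methyl group, the cyano group, the methyl carbon C9 and the methylene carbon C1, and C1 bears the hydroxyl oxygen O7. C9-H9, O7-H7 and C3-C1 break, H9-H7 forms, and C3-C9 and C1-O7 each rise to a double bond. The reacting atoms H9, C9, C3, C1, O7 and H7 make up a ring of six atoms at the transition state.

The forecaster reasoned that an elimination closing H9-H7 should be costly. It argued that the migrating pair would find no lone pair or pi system to support it midway. Two strong single bonds would have to go, one to carbon and one to oxygen. The cyano group should give only modest help. The forecaster reasoned that three fragments from one would make the step strongly uphill in electronic energy. It concluded that the transition state would be late. By then C9-H9 should be strongly stretched, and H9-H7 should be short, near its final length yet still shy of it. The forecaster guessed a figure for the barrier and one for each of those two distances.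

Each of those claims needs a number. What has to be known at the outset? Whether a saddle point links these ends at all. The calculation locates one with a single imaginary frequency of 1072i cm-1, and the path has a single stage. Which bonds carry that motion? Of the stretching of the four forming and breaking bonds in the imaginary mode, O7-H7 makes up 42%. Turning to the carbon skeleton, of the stretching of the four forming and breaking bonds in the imaginary mode, C3-C1 makes up 2%.

How much does the step cost? A convention has to stand at the start: barriers are counted from the minimum at the reactant end of the path; unless something else is named they are given in electronic energy, in the gas phase, at B3LYP-D3(BJ)/def2-SVP. What separates the two ends? The calculation has a reaction energy of 46.9 kcal/mol in electronic energy between the minima at the two ends of the path at B3LYP-D3(BJ)/def2-SVP in the gas phase. And the saddle point itself? One answer is a barrier of 91.6 kcal/mol in electronic energy above the minimum at the reactant end of the path at M06-2X/def2-TZVP//B3LYP-D3(BJ)/def2-SVP in the gas phase. Beside it stands a barrier of 92.0 kcal/mol in electronic energy above the minimum at the reactant end of the path at ωB97M-V/def2-TZVP//B3LYP-D3(BJ)/def2-SVP in the gas phase. Last comes a barrier of 80.9 kcal/mol in electronic energy above the minimum at the reactant end of the path at B3LYP-D3(BJ)/def2-SVP in the gas phase, and the blind forecast of 72.0 kcal/mol for the barrier in electronic energy above the minimum at the reactant end of the path at B3LYP-D3(BJ)/def2-SVP in the gas phase was 8.9 kcal/mol too low.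

What do the distances say? Take the new bond. The path ends with an H9-H7 distance of 0.76 Å at the product end of the path. The saddle point has an H9-H7 distance of 0.91 Å at the transition state; the forecast of 1.02 Å for H9-H7 was 0.11 Å too long. Next comes the bond from the methyl carbon, with a C9-H9 distance of 1.10 Å at the reactant end of the path. What length does it reach? The optimised structure shows a C9-H9 distance of 1.55 Å at the transition state, and the forecast of 1.50 Å for C9-H9 was 0.05 Å too short, which counts as a hit. The two remaining breaking bonds need the same check. The carbon-carbon bond offers a C3-C1 distance of 1.56 Å at the reactant end of the path and a C3-C1 distance of 2.37 Å at the transition state. The oxygen end offers an O7-H7 distance of 0.97 Å at the reactant end of the path and an O7-H7 distance of 1.39 Å at the transition state.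

How much bonding survives at the saddle point? A measure has to be named: charges are IAO charges and bond orders are Wiberg bond orders in the IAO basis. The new bond stands at an H9-H7 bond order of 0.53 at the transition state. Beside it stand a C3-C9 bond order of 1.45 and a C1-O7 bond order of 1.62. What of the two hydrogens that meet? Compare H7 with a charge of 0.34 e at the reactant end of the path and H7 with a charge of 0.16 e at the transition state. Compare likewise H9 with a charge of 0.13 e at the reactant end of the path and H9 with a charge of -0.03 e at the transition state.

How far has each bond come? C3-C1 has made 72% of its change in bond order, and H9-H7 has made 54% of its change in bond order. Next, C9-H9 has made 64% of its change in bond order, and O7-H7 has made 66% of its change in bond order. At the transition state, O7-H7 and C9-H9 are about equally far along, and along the path O7-H7 and C9-H9 change together. The four forming and breaking bonds have made 64% of their change in bond order on average at the transition state. On where the saddle point sits along the path, the blind forecast that the transition state would be late holds: the transition state is late.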